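The question is how high the barrier of the step `C[S:1]Cc1ccccc1Cl.N#C[CH2:7][Br:5]>>C[S@+:1](Cc1ccccc1Cl)[CH2:7]C#N.[Br-:5]` stands, and how that height depends on the point it is counted from and on the level of theory.

S1 carries a methyl group and a benzyl group whose ring has a chlorine in the ortho position. C7 is a methylene carbon that carries the cyano group and Br5. On the right side, S1 bears three carbon groups and a formal positive charge, and Br5 stands alone as bromide. S1-C7 forms and C7-Br5 breaks in the same step. The step drawn here, read from left to right, is a bimolecular alkylation of a sulfide by an alkyl halide to a sulfonium salt.

The forecaster pictured the sulfur atom as soft and polarizable. It reasoned that such an atom should suit a soft carbon bound to bromine. The forecaster thought the ortho chlorine should slightly dull the sulfur lone pair. The forecaster judged C7 a favourable site, since the cyano group should make it more electron-poor. It reasoned that an alpha-cyano bromide should react faster than a simple alkyl bromide. Bromide was expected to be a good leaving group. The polar medium should stabilise the separating charges. The forecaster concluded that the barrier should be that of an activated bromide. It reasoned that the new carbon-sulfur bond and the solvation of the two ions should outweigh the lost carbon-bromine bond. It expected a reaction modestly downhill.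

The level is ωB97M-V/def2-TZVP//B3LYP-D3(BJ)/ma-def2-SVP (with p functions on hydrogen) in a conductor-like polarizable continuum model of acetonitrile and the energies are given in electronic energy, unless something else is named; a barrier is counted from the separated molecules; the geometries were optimised in that medium too.

The first height to establish is the one above the separated molecules. The calculation finds a 19.1 kcal/mol barrier in electronic energy above the separated molecules at ωB97M-V/def2-TZVP//B3LYP-D3(BJ)/ma-def2-SVP (with p functions on hydrogen) in a conductor-like polarizable continuum model of acetonitrile. The blind forecast of 17.0 kcal/mol for the barrier in electronic energy above the separated molecules at ωB97M-V/def2-TZVP//B3LYP-D3(BJ)/ma-def2-SVP (with p functions on hydrogen) in a conductor-like polarizable continuum model of acetonitrile came out 2.1 kcal/mol too low.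

The same saddle point also has a 22.2 kcal/mol barrier in electronic energy above the complex of the two partners at ωB97M-V/def2-TZVP//B3LYP-D3(BJ)/ma-def2-SVP (with p functions on hydrogen) in a conductor-like polarizable continuum model of acetonitrile.

The distance between the two starting points can be read at the level of the geometries as well. Counted from the complex of the two partners the barrier in electronic energy at B3LYP-D3(BJ)/ma-def2-SVP (with p functions on hydrogen) in a conductor-like polarizable continuum model of acetonitrile is 4.2 kcal/mol higher than counted from the separated molecules. One caution: in a basis of this size each partner borrows the other's basis functions once the two are close, which lowers the complex and the transition state by a few kcal/mol against the separated molecules (basis-set superposition).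

The next thing to vary is the level of theory, with the geometries kept as they are. On the geometries optimised at B3LYP-D3(BJ)/ma-def2-SVP (with p functions on hydrogen), the saddle point's and those of the minima on both sides, the barrier in electronic energy above the separated molecules in a conductor-like polarizable continuum model of acetonitrile comes to 9.7 kcal/mol at B3LYP-D3(BJ)/ma-def2-SVP (with p functions on hydrogen), 18.0 kcal/mol at M06-2X/def2-TZVP, 12.9 kcal/mol at PBE0-D3(BJ)/def2-TZVP and 19.1 kcal/mol at ωB97M-V/def2-TZVP.

What remains is where the step leads, with the sulfonium salt on the right side. The step has a reaction energy in electronic energy between the separate, relaxed molecules of the two sides at ωB97M-V/def2-TZVP//B3LYP-D3(BJ)/ma-def2-SVP (with p functions on hydrogen) in a conductor-like polarizable continuum model of acetonitrile that comes to -1.8 kcal/mol. The blind forecast of -8.0 kcal/mol for the reaction energy in electronic energy between the separate, relaxed molecules of the two sides at ωB97M-V/def2-TZVP//B3LYP-D3(BJ)/ma-def2-SVP (with p functions on hydrogen) in a conductor-like polarizable continuum model of acetonitrile came out 6.2 kcal/mol too low. The path has a reaction energy in electronic energy between the minima at the two ends of the path at ωB97M-V/def2-TZVP//B3LYP-D3(BJ)/ma-def2-SVP (with p functions on hydrogen) in a conductor-like polarizable continuum model of acetonitrile that comes to -5.9 kcal/mol. Beside it stands a reaction energy in electronic energy between the minima at the two ends of the path at B3LYP-D3(BJ)/ma-def2-SVP (with p functions on hydrogen) in a conductor-like polarizable continuum model of acetonitrile that comes to -6.6 kcal/mol.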